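Which groups sit on the reacting carbons? The reaction as drawn is `O=[C:8]=[CH2:4].CC(C)[C:3](C)=[C:5]=O>>CC(C)[C@:3]1(C)[C:8](=O)[CH2:4][C:5]1=O`.

As drawn, from left to right, this step is a [2+2] cycloaddition of two ketenes to a cyclobutane-1,3-dione.

One ketene has two hydrogens on C4, and C4 is double-bonded to C8, which carries the oxygen. The other ketene has a methyl group and an isopropyl group on C3, and C3 is double-bonded to C5, which carries its own oxygen.

Which bonds join the two molecules? C4-C5 forms, linking the methylene end of one ketene to the oxygen-bearing carbon of the other. C8-C3 forms in the same step, linking the oxygen-bearing carbon of the unsubstituted ketene to the carbon with the methyl and isopropyl groups.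

What happens inside each ketene? C4-C8 drops to a single bond, and C3-C5 drops to a single bond.

What does the product look like? Its ring has four carbons: the methylene carbon C4 and the carbon C3, with its methyl and isopropyl groups, are each bonded to both carbonyl carbons, C8 and C5.

No structure was relaxed in a solvent model: each such model acts on the gas-phase geometries as they are; all barriers rest on electronic energies from B3LYP-D3(BJ)/def2-SVP; barriers are heights above the separated molecules. In the gas phase this step's barrier is 18.8 kcal/mol; in a conductor-like polarizable continuum model of acetonitrile it is 12.7 kcal/mol, a shift of -6.1 kcal/mol with the change of medium. With 45 steps of this class counted, eight of ten shifts lie from -6.5 kcal/mol to -3.3 kcal/mol, around a median of -4.7 kcal/mol; this step, itself counted, lies within that span. When a further step of the class is taken up, the barrier in the gas phase less 4.7 kcal/mol serves as the estimate of the one in the conductor-like model of acetonitrile; the margin on that is 1.8 kcal/mol, the farthest that the span runs from its median; the margin speaks of the shift alone and leaves open whether the continuum model is right. For the step at hand, 18.8 kcal/mol less 4.7 kcal/mol gives 14.1 kcal/mol, while the conductor-like model of acetonitrile gives 12.7 kcal/mol; the two lie 1.4 kcal/mol apart, inside the margin; without the 4.7 kcal/mol of the rule the gap is 6.1 kcal/mol.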